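The question: how high is the barrier of `CC1(C)[C@H](CC[C@@]1(O)[C:9]#[CH:1])[C@@H]1CCc2c(ccc(c2)OC)C1.O(c1ccc(cc1)[N:3]=[N+:5]=[N-:8])C>>C1c2ccc(OC)cc2CC[C@H]1[C@@H]1C(C)(C)[C@](O)([c:9]2[n:8][n:5][n:3]([cH:1]2)-c2ccc(cc2)OC)CC1`, and how long are C1-N3 and C9-N8 at its transition state?

The forecaster's first thought was that the main cost should be the bending of the linear azide and the linear alkyne. The forecaster was given the structures, the changing bonds, the method and the questions, but no number. Early bond formation was expected to give little of that cost back. The methoxy group on the aryl ring should raise the azide's highest occupied orbital slightly, but it should do little against an unactivated alkyne. The propargylic hydroxyl group was expected to withdraw a little electron density and lower the barrier a little. The fully substituted carbon on C9 should add some cost, but the slim terminal nitrogen should largely avoid it. In the gas phase, the forecaster expected dispersion contact between the anisyl ring and the substrate to pull the value down a little.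

For the geometry, the forecaster reasoned that the terminal nitrogen N8 would be less hindered and would carry the larger orbital coefficient. N8 should therefore run ahead of N3, whose aryl group and lone pair should keep it further back. The forecaster concluded that C1-N3 would be the longer bond and C9-N8 the shorter, even with C1 as the unhindered carbon. The substituents at C9 should reduce this difference slightly.

The drawing shows a cycloaddition of an azide to a terminal alkyne that gives the 1,4-triazole. Energies are gas-phase electronic energy, counted from the isolated molecules. OrbMol v2 (a neural network potential) produced both energies and geometries. The potential imitates ωB97M-V with def2-TZVPD. Geometries and energies both carry a correction from a small network taught on similar steps at the potential's target DFT level.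

Turning to the height of the step, the calculation arrives at a 19.3 kcal/mol barrier; the blind forecast of 18.0 kcal/mol for the barrier lies 1.3 kcal/mol under the calculated value. The step as drawn carries a reaction energy of -74.6 kcal/mol, between the separated, relaxed molecules of both sides. The barrier rests on a single starting conformer.

Now the bonds. In the reactants C1 carries hydrogen, C9 carries the ring carbon with the hydroxyl group, N3 carries the anisyl ring and N8 is the terminal azide nitrogen. C1-N3 and C9-N8 form between the reactants and the product. The charges and the Wiberg bond orders are those of GFN2-xTB. The saddle point shows a bond order of 0.25 for C1-N3 in the transition structure and a bond order of 0.25 for C9-N8. The alkyne unit comes with a bond order of 2.58 for C1-C9. The azide chain comes with a bond order of 1.44 for N3-N5 and a bond order of 2.08 for N5-N8. As for charge, the substrate has given up electron density at the transition state, and the anisyl azide has taken up electron density at the saddle point.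

The new ring bonds appear as C1-N3 measuring 1.35 Å at the path's product end, with a C9-N8 distance of 1.36 Å at the end of the path. What remains is the geometry of the saddle point itself. The bond to N3 comes with C1-N3 measuring 2.11 Å at the saddle, and the guess of 2.22 Å for C1-N3 is 0.11 Å longer than the calculated value. The optimised structure shows C9-N8 at 2.22 Å at the saddle. The forecast of 2.07 Å for C9-N8 is 0.15 Å shorter than the calculated value. The guess that C1-N3 would be the longer bond and C9-N8 the shorter did not hold.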